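In `N[CH:8]([C:3](=O)[CH:5]=[CH2:9])[NH2:2]>>[H]/[N:2]=[CH:8]/N.O=[C:3]=[CH:5][CH3:9]`, C9-H2 has to form, and N2-H2 and C8-C3 have to break. Sorted by what happens to the bonds, this step stands with steps that start from one molecule, from two public data sets, recomputed alike, in which likewise a carbon-hydrogen bond forms, a carbon-carbon bond breaks, a hydrogen-nitrogen bond breaks, a carbon-carbon single bond becomes a double bond, a carbon-nitrogen single bond becomes a double bond and a carbon-carbon double bond becomes a single bond. Membership goes by the changing bonds and by which of them share an atom, not by what else the molecule bears; the largest member has 10 non-hydrogen atoms. The single reactant is `[CH2:9]=[CH:5][C:3](=O)[CH:8](N)[NH2:2]`, a chain of four carbons in which the terminal methylene carbon C9 is doubly bonded to C5, C5 is joined to the carbonyl carbon C3, and C3 is joined to C8. C8 bears one hydrogen and two amino groups, and N2 is the nitrogen of one of them. H2 is one of the two hydrogens on N2. At the saddle point the reacting atoms form a ring of six atoms: N2, H2, C9, C5, C3 and C8. Three bonds change their order: C8-N2 rises to a double bond, C3-C5 rises to a double bond, and C5-C9 drops to a single bond. Two molecules result: formamidine, `[H]/[N:2]=[CH:8]/N`, where C8 bears the remaining amino group and a hydrogen besides its new double bond to N2, which keeps one hydrogen, and methylketene, `[CH3:9][CH:5]=[C:3]=O`, where C3 bears the oxygen and its new double bond to C5, and C9 is now a methyl group holding the former H2. The geometries come from B3LYP-D3(BJ)/def2-SVP; the barriers, electronic energies in the gas phase, count from the minimum at the reactant end of the path. At M06-2X/def2-TZVP this step's barrier is 50.6 kcal/mol, at ωB97M-V/def2-TZVP 52.5 kcal/mol: a move by +1.9 kcal/mol. Its class, 62 steps computed alike, has a median of +1.4 kcal/mol for that change, with eight of ten from -0.2 kcal/mol to +2.1 kcal/mol: this step lies inside that span. The class moves by +1.4 kcal/mol in the median, by less than its allowance; on a single step the median may help or not; what carries over to a next step computed alike is the barrier at M06-2X/def2-TZVP plus the class's median, with an allowance of 1.6 kcal/mol, as an estimate of the barrier at ωB97M-V/def2-TZVP: the sum lay that near in eight of ten or more of the steps counted. With nothing added this step's barriers at M06-2X/def2-TZVP and at ωB97M-V/def2-TZVP lie 1.9 kcal/mol apart; with the median added the sum reads 52.0 kcal/mol and misses by 0.5 kcal/mol: within the allowance. This step belongs to the 62 steps counted.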